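`COC(=O)c1ccc([C:5](=O)[O:9]/[CH:8]=[N:3]/C)cc1>>COC(=O)c1ccc([C:5](=O)[N:3](C)[CH:8]=[O:9])cc1`

`C/[N:3]=[CH:8]/[O:9][C:5](=O)c1cccc(C(F)(F)F)c1>>C[N:3]([CH:8]=[O:9])[C:5](=O)c1cccc(C(F)(F)F)c1`

Taken from left to right as drawn, the one reaction is a Mumm rearrangement and so is the other.

The single change between the two structures is the aryl ring on C5: the 4-(methoxycarbonyl)phenyl member has a methoxycarbonyl group on that ring, and the 3-(trifluoromethyl)phenyl member has a trifluoromethyl group. Everything else in the two drawings carries the same labels, and one account of the atoms serves both members.

Start with what goes in. The left-hand side of each member is a single molecule with a chain running from the ring: the carbonyl carbon C5 is bonded to O9, O9 is bonded to C8, and C8, which bears one hydrogen, is double-bonded to N3, the nitrogen with the methyl group.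

Now what comes out. The right-hand side is also a single molecule, built from the same atoms. N3 stands between C5 and C8, and C8 is a formyl carbon with O9 as its carbonyl oxygen.

The right-hand side has a new bond, N3-C5, and O9-C5 is lost. C8-O9 rises to a double bond, and C8-N3 drops to a single bond.

On both sides the changed ring sits directly on C5, an atom whose bonds change. Within that ring, the methoxycarbonyl group stands three ring bonds from the carbon attached to C5, and the trifluoromethyl group stands two ring bonds from it.

Lower means more negative or less positive, and a lower member is named only where the two differ by more than 1.0 kcal/mol; neither the kind of energy nor the level changes: each number is an electronic reaction energy at B3LYP-D3(BJ)/def2-SVP; in the solvent model no structure is relaxed again: reactants and products stand as optimised in the gas phase; for both members the reaction energy is taken between the reactant and the product, each at its lowest located minimum, right-hand side less left-hand side.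

For the reaction energy in the gas phase the calculation returns -19.5 kcal/mol for the 4-(methoxycarbonyl)phenyl member and -18.2 kcal/mol for the 3-(trifluoromethyl)phenyl member: the 4-(methoxycarbonyl)phenyl member is lower in reaction energy by 1.3 kcal/mol.

In a conductor-like polarizable continuum model of acetonitrile the 4-(methoxycarbonyl)phenyl member shows a reaction energy of -20.6 kcal/mol, the 3-(trifluoromethyl)phenyl member one of -19.4 kcal/mol; the 4-(methoxycarbonyl)phenyl member's reaction energy is the lower of the two, by 1.2 kcal/mol.

The difference, the 3-(trifluoromethyl)phenyl member's reaction energy less the 4-(methoxycarbonyl)phenyl member's, is itself a reaction energy: that of a formal exchange, the 3-(trifluoromethyl)phenyl member's reaction run forwards and the 4-(methoxycarbonyl)phenyl member's run backwards.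

As the medium changes, the 4-(methoxycarbonyl)phenyl member's reaction energy shifts by -1.1 kcal/mol, the 3-(trifluoromethyl)phenyl member's by -1.2 kcal/mol: the difference goes from +1.3 kcal/mol to +1.2 kcal/mol, a change of 0.1 kcal/mol.

In this class, where 136 pairs of 109 reactions are counted, 0.7 kcal/mol is the median size of a difference's change, 0.9 kcal/mol that of a reaction energy's shift; in eight pairs out of ten the change is 1.2 kcal/mol or less; ranking is possible in the gas phase for 96 pairs: in the conductor-like model of acetonitrile the ranking comes out the same in 92, opposite in none, too close to call in 4; this pair is part of that count.

Looking ahead to the next pair of this class, the difference in the gas phase serves as the estimate in the conductor-like model of acetonitrile, to within 1.2 kcal/mol eight times out of ten; of the 96 ranked pairs the ranking survives in 92; the 0.7 kcal/mol of a difference compares with 0.9 kcal/mol for a reaction energy on its own: larger, though not double; the accuracy of the continuum model is not what these counts test.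

In this pair the difference changes by 0.1 kcal/mol, within the rule's 1.2 kcal/mol; the ranking is the same both times: the 4-(methoxycarbonyl)phenyl member lies lower in the gas phase and in the conductor-like model of acetonitrile.

How often such an estimate holds was counted on some computed cases of the class; for further cases it may hold less often.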